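The ring comes first. Five atoms close it, and I read them off the step as drawn: `COC(=O)C[N+:6](=[CH2:1])[O-:4].FC(F)(F)C(F)(F)[CH:3]=[CH2:5]>>COC(=O)C[N:6]1[CH2:1][C@H:3](C(F)(F)C(F)(F)F)[CH2:5][O:4]1`. As drawn, from left to right, this step is a 1,3-dipolar cycloaddition of a nitrone to an alkene. I walk round the ring in the product: N6, C1, C3, C5, O4, and back to N6. So C1 has to bond to C3, and O4 has to bond to C5. Those are the two bonds that form. On the left, N6 carries the positive charge and O4 the negative one. In the product neither N6 nor O4 carries a formal charge. C1 is the methylene end, double-bonded to N6. C1-N6 drops to a single bond. On the right, C3 carries the pentafluoroethyl group and C5 is the terminal methylene. C3-C5 drops to a single bond. N6 also bears a methylene that carries the methyl ester group. The transition state is endo, with pentafluoroethyl as the reference group. Two things stay open, and I take each when the path reaches it.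

I fix my terms now. By bond order is meant the Wiberg bond order in the IAO basis. Unless the sentence names something else, read every energy as electronic energy at B3LYP-D3(BJ)/def2-SVP in the gas phase and every barrier as measured from the complex of the two partners.

I look at the distances C1-C3 and O4-C5, and at 26% of the stretch of the path in which the bonds change, the electronic energy at B3LYP-D3(BJ)/def2-SVP in the gas phase is 5.3 kcal/mol above the complex of the two partners, with C1-C3 at 2.52 Å (bond order 0.13), O4-C5 at 2.29 Å (0.18). Where does the transition state lie? The transition state is reached at 50% of the stretch of the path in which the bonds change. How high does it stand? The climb comes out as a barrier of 8.3 kcal/mol above the complex of the two partners, in electronic energy at B3LYP-D3(BJ)/def2-SVP in the gas phase. Beside it stands a barrier of 11.5 kcal/mol above the complex of the two partners, in electronic energy at ωB97M-V/def2-TZVP//B3LYP-D3(BJ)/def2-SVP in the gas phase.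

How far have the forming bonds come there? The two forming bonds have made 36% of their change in bond order at the transition state, on average: by that measure (under 40% early, over 60% late) it is early; where it lies on the way, in per cent of the stretch, is another measure. Which of the two has come further? O4-C5 and C1-C3 are about equally far along at the transition state. Do C1-C3 and O4-C5 change together or one after the other? Along the path O4-C5 and C1-C3 change together. Where does C1-C3 reach the middle of its change? C1-C3 has made half of its change by 61% of the stretch of the path in which the bonds change. And O4-C5? O4-C5 has made half of its change by 59% of that stretch. Now I commit to the whole path. Along the path the bonds change in one stage.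

I check C1-C3 and O4-C5 once more, and at 96% of the stretch of the path in which the bonds change, the electronic energy at B3LYP-D3(BJ)/def2-SVP in the gas phase is 17.2 kcal/mol below the complex of the two partners, with C1-C3 at 1.69 Å (bond order 0.89), O4-C5 at 1.56 Å (0.88). At 96% of that stretch the path is not yet at its end: the energy there lies 10.9 kcal/mol above the minimum at the product end of the path. The calculation gives a reaction energy of -28.1 kcal/mol between the minima at the two ends of the path, in electronic energy at B3LYP-D3(BJ)/def2-SVP in the gas phase.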